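`F[C:3]([CH+][C:9](F)=[CH2:6])=[CH2:5]`

Look at the groups first: a fluorine sits on C3 and another on C9, right next to the two methylene ends, C5 and C6, in `F[C:3]([CH+][C:9](F)=[CH2:6])=[CH2:5]>>F[C+:3]1C=[C:9](F)[CH2:6][CH2:5]1`. The step drawn here, read from left to right, is a 4 pi electrocyclic ring closure of a pentadienyl cation.

What do you have on the left? A chain of five carbons: C5, C3, a central carbon with one hydrogen, C9, C6. A double bond joins C5 to C3, another joins C6 to C9, and the formal positive charge stands on the central carbon, between the two fluorine-bearing carbons. Each end, C5 and C6, carries two hydrogens. Read the chain from either end and you meet the same groups in the same sequence, so the two halves of the cation are alike as drawn.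

Which bonds change? C5-C6 forms, between the two methylene ends. C5-C3 drops to a single bond, and C9-C6 drops to a single bond. Do the fluorines take part? Neither carbon-fluorine bond changes: each fluorine stays on its carbon. Does any atom leave? None does: the two structures hold the same atoms and the same positive charge.

What is new on the right? A five-membered ring, closed by C5-C6, with the two former ends now ring methylene groups. The ring holds one double bond, from C9 to the former central carbon, and the formal positive charge now stands on C3, the carbon bearing the other fluorine.

Barriers from the reactant at its lowest located minimum, in electronic energy, in the gas phase, on geometries optimised at B3LYP-D3(BJ)/def2-SVP. At B3LYP/def2-SVP this step's barrier is 13.4 kcal/mol, at B3LYP-D3(BJ)/def2-SVP 12.0 kcal/mol: a move by -1.4 kcal/mol. That move has a median of -1.3 kcal/mol in its class (188 steps computed alike) and runs from -2.4 kcal/mol to -0.2 kcal/mol in eight of ten: this step lies inside that span. The barrier at B3LYP/def2-SVP with the class's median added came within 1.1 kcal/mol of the barrier at B3LYP-D3(BJ)/def2-SVP in eight of ten or more of these steps: allow for as much on a next step of the class. This step's own sum, 12.1 kcal/mol, misses its barrier at B3LYP-D3(BJ)/def2-SVP by 0.1 kcal/mol: within the allowance; with nothing added the two barriers lie 1.4 kcal/mol apart; this step is itself among the 188 steps counted.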